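`C[C:5](=O)[O:7][N-:6][C:4](=[O:8])[CH2:2]c1ccc(C#N)cc1`

This case turns on one nitrogen atom. The anion carries its formal negative charge on N6, and N6 stands between two groups: on one side O7, which carries an acetyl group through its carbonyl carbon C5, and on the other the carbonyl carbon C4, which bears O8. The third substituent on C4 is the methylene carbon C2, and C2 in turn holds a benzene ring with a cyano group at the para position. The step as drawn is `C[C:5](=O)[O:7][N-:6][C:4](=[O:8])[CH2:2]c1ccc(C#N)cc1>>C[C:5](=O)[O-:7].N#Cc1ccc([CH2:2][N:6]=[C:4]=[O:8])cc1`. As drawn, from left to right, this step is a Lossen rearrangement of an O-acyl hydroxamate anion to an isocyanate and a carboxylate ion. Comparing the two sides, N6-O7 breaks and C2-C4 breaks, while C2-N6 forms. The acetyl group leaves with O7 as the carboxylate ion, and C2 ends up on N6 with the benzene ring still attached. C4 keeps O8 and stays joined to N6, and C4-N6 rises to a double bond, so C4 stands at the centre of the isocyanate group. The ring and the cyano group are the same on both sides of the drawing. How the three drawn bonds change along the path is a matter for the calculation.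

By bond order is meant the Wiberg bond order in the IAO basis. The level is B3LYP-D3(BJ)/ma-def2-SVP (with p functions on hydrogen) in a conductor-like polarizable continuum model of water and the energies are given in electronic energy, unless something else is named; a barrier is counted from the minimum at the reactant end of the path; the geometries were optimised in that medium too. The atoms to follow are C2, C4, N6 and O7. In the calculation, 1% into the stretch of the path in which the bonds change, the electronic energy at B3LYP-D3(BJ)/ma-def2-SVP (with p functions on hydrogen) in a conductor-like polarizable continuum model of water stands at 8.7 kcal/mol above the minimum at the reactant end of the path; C2-N6 is 2.35 Å long (bond order 0.03), C2-C4 is 1.58 Å long (0.89), N6-O7 is 1.62 Å long (0.81).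

Where on the path does the transition state lie? The transition state lies at 42% of the stretch of the path in which the bonds change. How high is the barrier? The calculation gives a barrier in electronic energy above the minimum at the reactant end of the path at B3LYP-D3(BJ)/ma-def2-SVP (with p functions on hydrogen) in a conductor-like polarizable continuum model of water that comes to 27.1 kcal/mol. Beside it stands a barrier in electronic energy above the minimum at the reactant end of the path at ωB97M-V/def2-TZVP//B3LYP-D3(BJ)/ma-def2-SVP (with p functions on hydrogen) in a conductor-like polarizable continuum model of water that comes to 31.3 kcal/mol. How far have the changing bonds come at the transition state? Judged by how far the bond changes have come at the transition state, 49% on average (under 40% early, over 60% late), the transition state is central; the per cent of the stretch says where it lies on the way, which is another measure.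

Do the bonds change together or one after the other? Along the path C2-N6 lags behind N6-O7. Bond by bond, N6-O7 is half changed at 30% of the stretch of the path in which the bonds change, C2-C4 is half changed at 44% of that stretch, and C2-N6 is half changed at 58% of that stretch. The path has a single stage.

On the product side of the transition state, attention passes to C2-N6, the new bond. Along this part of the path, 99% into the stretch of the path in which the bonds change, the electronic energy at B3LYP-D3(BJ)/ma-def2-SVP (with p functions on hydrogen) in a conductor-like polarizable continuum model of water stands at 11.3 kcal/mol below the minimum at the reactant end of the path; C2-N6 is 1.52 Å long (bond order 0.88), C2-C4 is 2.15 Å long (0.05), N6-O7 is 2.75 Å long (0.01). The point at 99% of that stretch is not the path's end: its energy stands 20.1 kcal/mol above the minimum at the product end of the path. Overall the step has a reaction energy in electronic energy between the minima at the two ends of the path at B3LYP-D3(BJ)/ma-def2-SVP (with p functions on hydrogen) in a conductor-like polarizable continuum model of water that comes to -31.4 kcal/mol.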